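`C[SiH:6](C)[C@H:2]1[CH:8]=[CH:4][CH:1]=[C:7]1Cl`

You have a silicon atom to move around a ring, so start with the bonds. Si6-C2 has to break, and Si6 has to form a new bond to another ring carbon. Here is the starting structure with its labels: `C[SiH:6](C)[C@H:2]1[CH:8]=[CH:4][CH:1]=[C:7]1Cl`. The ring is made of five carbons, with two double bonds in it and a dimethylsilyl group on its one saturated carbon.

Which carbon can take the silicon? C2 has two ring neighbours, C7 and C8. C7 carries the chlorine, and C8 carries a hydrogen. That is your fork.

Take path 2, the move to C7. Si6-C7 forms and Si6-C2 breaks. The double bonds have to shift as well: C2-C8 rises to a double bond, C1-C4 rises to a double bond, C7-C1 drops to a single bond and C4-C8 drops to a single bond. The product is `C[SiH:6](C)[C:7]1(Cl)[CH:2]=[CH:8][CH:4]=[CH:1]1`, with chlorine and silicon both on C7.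

Now path 1, the move to C8. Si6-C8 forms and Si6-C2 breaks here too. C2-C7 rises to a double bond, C4-C1 rises to a double bond, C8-C4 drops to a single bond and C1-C7 drops to a single bond. The product is `C[SiH:6](C)[C@@H:8]1[CH:4]=[CH:1][C:7](Cl)=[CH:2]1`, where C8 holds the silicon and its hydrogen, and the chlorine stays on C7.

So the two paths share one breaking bond and part at the carbon that receives the silicon. What do you want to know? How far has each silicon bond come at its transition state? How high is each barrier? And where does each product lie?

A word on terms: by bond order is meant the Wiberg bond order in the IAO basis, at B3LYP-D3(BJ)/def2-SVP.

Go to the saddle point of path 2. The optimised structure has 2.22 Å for Si6-C7 and 2.21 Å for Si6-C2 at the transition state of path 2. How far has the new bond come? Si6-C7 has made 47% of its change in bond order. And the breaking bond? At the transition state of path 2, Si6-C2 and Si6-C7 are about equally far along.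

Now put the same questions to the saddle point of path 1. In the computed structure you find 2.19 Å for Si6-C8 and 2.19 Å for Si6-C2 at the transition state of path 1. Si6-C8 has made 50% of its change in bond order. Set against the departing bond, Si6-C2 and Si6-C8 are about equally far along at the transition state of path 1.

Next come the heights of the two barriers. Unless something else is named, an energy here is an electronic energy at ωB97M-V/def2-TZVP on geometries from B3LYP-D3(BJ)/def2-SVP in the gas phase, and a barrier is counted from the reactant at its lowest located minimum. In the calculation, from path 1 to path 2 the barrier in electronic energy above the reactant at its lowest located minimum at ωB97M-V/def2-TZVP//B3LYP-D3(BJ)/def2-SVP in the gas phase goes up by 3.3 kcal/mol, from 13.6 kcal/mol to 16.9 kcal/mol. What is the verdict on the fork? Path 1 is favoured over path 2, of the paths computed.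

Now lay the two saddle points side by side. Where does each stand along its path? The transition state is central in both paths. What about the one bond that the two paths share? The two paths are about the same in the Si6-C2 distance and the share of its change in bond order that Si6-C2 has made, all at the transition state.

And the two products, once each path has run its course? The reaction energy in electronic energy between the separate, relaxed molecules of the two sides at ωB97M-V/def2-TZVP//B3LYP-D3(BJ)/def2-SVP in the gas phase on path 2, 4.1 kcal/mol, is higher than that on path 1, 0.2 kcal/mol.

One more pair of barriers stands beside the gap you have seen, for you to weigh against it. The barrier in electronic energy above the reactant at its lowest located minimum at B3LYP-D3(BJ)/def2-SVP in the gas phase on path 2, 18.8 kcal/mol, is higher than that on path 1, 15.6 kcal/mol.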